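What has to happen to the bonds in `C[O:4][C:2](C)(C)[CH2:5][N:9](C)N>>C[O:4][CH2:5][C:2](C)(C)[N:9](C)N`, and what does the barrier of this step come to in two kinds of calculation?

C2-O4 and C5-N9 have to break, and C2-N9 and C5-O4 have to form. This step is classed by the bonds that change in it: a carbon-nitrogen bond forms, a carbon-oxygen bond forms, a carbon-nitrogen bond breaks and a carbon-oxygen bond breaks; the other members are steps that start from one molecule, taken from two public data sets and computed anew, that share this pattern. The class takes in which changing bonds share an atom and leaves out all else in a structure; in size the members go up to 10 non-hydrogen atoms.

Start with the reactant, an open chain with one oxygen and two nitrogens. O4 is an ether oxygen, with a methyl group on one side and C2 on the other. C2 has no hydrogen: it bears two methyl groups, O4 and C5. C5 is a methylene carbon between C2 and N9. N9 is a nitrogen with three neighbours: C5, a methyl group and an amino nitrogen, so the chain ends in a hydrazine unit. O4 and N9 stand on neighbouring carbons. At the saddle point C2, O4, C5 and N9 form a ring of four atoms. The product is an isomer of the reactant, new in its two bonds: C2 now bears N9 beside its two methyl groups, and the methylene carbon C5 now bears O4.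

On geometries from B3LYP-D3(BJ)/def2-SVP throughout: electronic energies in the gas phase, with barriers from the minimum at the reactant end of the path. This step's barrier reads 79.1 kcal/mol at B3LYP/def2-SVP and 78.5 kcal/mol at B3LYP-D3(BJ)/def2-SVP, a move by -0.6 kcal/mol. In its class, 107 steps computed alike, the same change comes to -0.2 kcal/mol in the median and to between -0.8 kcal/mol and +0.3 kcal/mol in eight of ten: this step lies inside that span. The class's median move is small, -0.2 kcal/mol, so it is the allowance that counts; the barrier at B3LYP-D3(BJ)/def2-SVP of a next step computed alike is estimated by its barrier at B3LYP/def2-SVP with the class's median added, give or take 0.6 kcal/mol: of the steps counted, eight of ten or more bear that out. Taken as it is, this step's barrier at B3LYP/def2-SVP misses the one at B3LYP-D3(BJ)/def2-SVP by 0.6 kcal/mol; with the median added it reads 78.9 kcal/mol and misses by 0.4 kcal/mol: within the allowance. This step belongs to the 107 steps counted.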